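Student: How high is the barrier for turning `C=C/N=C(/C)OC` into `COCC1N=C1C`, and what does the transition state look like?

Tutor: Let us begin where a forecaster began who saw only the drawn structures. The forecaster thought at once that this rearrangement would be costly. It reasoned that the open chain with its two double bonds next to nitrogen should be stabilised by delocalisation. It argued that the product should give up this stabilisation, and that the small ring with a double bond inside it should add a further cost. The forecaster concluded that the step would be strongly uphill. From there it inferred that the transition state should look like the product, and that its position along the path would be late. Both new bonds were expected to be fairly short at that point, with the ring-closing carbon-carbon contact expected to be the shorter of the two. The forecaster reasoned that the methyl and methoxy groups might help a little by steadying positive character on the carbon that the oxygen leaves, but it was mistaken to count the methoxy group, which is itself the group that leaves. It also argued that the required twisting of the chain should cost energy, and that the barrier would be high for this reason too.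

Now read the labelled reaction for yourself: `C[O:9]/[C:7](C)=N\[CH:1]=[CH2:5]>>C[O:9][CH2:5][CH:1]1N=[C:7]1C`. The methoxy oxygen O9 sits on C7 in the reactant and on C5 in the product. That means C7-O9 breaks and C5-O9 forms. C7 also becomes joined to C1, so C7-C1 forms and closes a ring of three atoms with nitrogen. The vinyl bond C1-C5 drops to a single bond. At the saddle point the reacting atoms form a ring of four atoms.

Take the geometry bond by bond, beginning with the ring closure. The optimised saddle point has C7-C1 at 1.73 Å at the transition state, on the way to C7-C1 at 1.46 Å at the product end of the path. On this distance, the blind forecast of 1.95 Å for C7-C1 at the transition state is 0.22 Å longer than the calculated value. Next comes the contact between the migrating oxygen and its new carbon, for which the calculation finds C5-O9 at 2.14 Å, and C5-O9 at 1.41 Å at the product end of the path. The blind forecast of 2.05 Å for C5-O9 at the transition state is 0.09 Å shorter than the calculated value and counts as a hit. The bond that the oxygen gives up starts with C7-O9 at 1.36 Å at the reactant end of the path and stands with C7-O9 at 1.91 Å at the transition state.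

How far has each bond come in electronic terms? A word on the measure is needed here: the bond orders are of Wiberg's kind, in the IAO basis and the charges are IAO charges, at B3LYP-D3(BJ)/def2-SVP. By that measure C7-C1 has made 53% of its change in bond order at the transition state, and C7-O9 has made 59% of its change in bond order. For the new bond to oxygen, C5-O9 has made 30% of its change in bond order. The vinyl bond shows a C1-C5 bond order of 1.47. Over the whole set, the three forming and breaking bonds have made 47% of their change in bond order on average. Where does that place the saddle point along the path? The blind forecast that the transition state would be late does not hold: this is a central transition state.

The migrating oxygen is also worth a look in terms of charge. It carries -0.33 e on O9 at the reactant end of the path and -0.49 e on O9 at the transition state. The path itself is simple in form: the path has a single stage. The saddle point has a single imaginary frequency of 714i cm-1.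

That leaves your question about the height. A convention comes before any energy: unless something else is named, an energy here is an electronic energy at ωB97M-V/def2-TZVP on geometries from B3LYP-D3(BJ)/def2-SVP in the gas phase, and a barrier is counted from the minimum at the reactant end of the path. The two ends of the path are separated by a reaction energy of 22.2 kcal/mol in electronic energy between the minima at the two ends of the path at ωB97M-V/def2-TZVP//B3LYP-D3(BJ)/def2-SVP in the gas phase. One other functional on the same geometries yields a barrier in electronic energy above the minimum at the reactant end of the path at M06-2X/def2-TZVP//B3LYP-D3(BJ)/def2-SVP in the gas phase that comes to 98.0 kcal/mol. The climb from the reactant comes out as a barrier in electronic energy above the minimum at the reactant end of the path at ωB97M-V/def2-TZVP//B3LYP-D3(BJ)/def2-SVP in the gas phase that comes to 95.4 kcal/mol. Set against that number, the blind forecast of 57.0 kcal/mol for the barrier in electronic energy above the minimum at the reactant end of the path at ωB97M-V/def2-TZVP//B3LYP-D3(BJ)/def2-SVP in the gas phase lies 38.4 kcal/mol under the calculated value.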